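Student: Can you take me along the path on which this open chain closes into a ring?

Tutor: Gladly. We begin at the reactant end of the path, with `C=C([CH-][N+](=C)C)OC(C)C`, and the step as drawn is `CC(C)O[C:2](=[CH2:6])[CH-:4][N+:7](C)=[CH2:1]>>CC(C)O[C:2]1=[CH:4][N:7](C)[CH2:1][CH2:6]1`. As drawn, from left to right, this step is a 1,5-electrocyclisation of a C-vinyl azomethine ylide.

Now read the labels along the chain. C2 carries the oxygen of the isopropoxy group and is double-bonded to the methylene end C6. C2 is also joined to C4, a carbon with one hydrogen and the formal negative charge. C4 is joined to N7, which carries a methyl group and the formal positive charge and is double-bonded to the other methylene end, C1. So the chain runs C6, C2, C4, N7, C1: five atoms, with a carbon at each end.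

Now compare the product side. In the drawn product, C1 and C6 are bonded to each other, and the five chain atoms make up a five-membered ring holding the nitrogen. One new bond forms, C1-C6. C2-C6 drops to a single bond. N7-C1 drops to a single bond. C4-C2 rises to a double bond. The isopropoxy group stays on C2, the methyl group stays on N7, and both formal charges are gone from the drawing.

How the energy and these bonds run along the path is for the calculation to say. For the numbers to come, energies are given in electronic energy at B3LYP-D3(BJ)/def2-SVP in the gas phase and a barrier is counted from the minimum at the reactant end of the path, unless something else is named. For the bonds, bond orders are Wiberg bond orders in the IAO basis and charges are IAO charges.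

How high does the energy go on the way from the open chain to the ring? The calculation gives an 11.0 kcal/mol barrier in electronic energy above the minimum at the reactant end of the path at B3LYP-D3(BJ)/def2-SVP in the gas phase. Beside it stands a 10.2 kcal/mol barrier in electronic energy above the minimum at the reactant end of the path at ωB97M-V/def2-TZVP//B3LYP-D3(BJ)/def2-SVP in the gas phase.

Where on the path does the transition state lie? The transition state comes at 44% of the stretch of the path in which the bonds change. And how far has C1-C6 come at that point? At the transition state the forming bond stands at 33% of its change in bond order; under 40% counts as early and over 60% as late, so it is early; the per cent of the stretch measures something else, the place on the way. Along the path the bonds change in one stage.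

Next, take the distance between C1 and C6, the two methylene ends: once 50% of the stretch of the path in which the bonds change lies behind, the electronic energy at B3LYP-D3(BJ)/def2-SVP in the gas phase has come to 10.6 kcal/mol above the minimum at the reactant end of the path; C1-C6 measures 2.38 Å (bond order 0.48). At which point on the path is C1-C6 half changed? C1-C6 is half changed at 56% of the stretch of the path in which the bonds change. Now stay with C1-C6 once more: once 97% of the stretch of the path in which the bonds change lies behind, the electronic energy at B3LYP-D3(BJ)/def2-SVP in the gas phase has come to 20.7 kcal/mol below the minimum at the reactant end of the path; C1-C6 measures 1.71 Å (bond order 0.95).

The point at 97% of that stretch is not the path's end: its energy stands 13.0 kcal/mol above the minimum at the product end of the path. The calculation finds a reaction energy of -33.7 kcal/mol in electronic energy between the minima at the two ends of the path at B3LYP-D3(BJ)/def2-SVP in the gas phase.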